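Across `CC(=O)[C:5]#[N+:3][O-:2].CCN(C)[C:1]#[N:8]>>CCN(C)[c:1]1[o:2][n:3][c:5](C(C)=O)[n:8]1`, the bonds to be made are C5-N8 and O2-C1; what has to give way are the triple bonds C5-N3 and N8-C1, which stand in the drawn product as bonds of a ring.

As drawn, from left to right, this step is a 1,3-dipolar cycloaddition of a nitrile oxide to a nitrile.

One reactant, `CC(=O)[C:5]#[N+:3][O-:2]`, is the nitrile oxide. In it C5 is triply bonded to N3, N3 carries a formal positive charge and is singly bonded to O2, and O2 carries a formal negative charge. The substituent on C5 is an acetyl group, whose carbonyl carbon is bonded directly to C5. N3 and O2 bear no substituent: the only neighbours of N3 are C5 and O2, and the only neighbour of O2 is N3.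

The other reactant, `CCN(C)[C:1]#[N:8]`, is the nitrile. Here C1 is triply bonded to N8, and N8 has C1 as its only neighbour. C1 is also bonded to an amine nitrogen that carries an ethyl group and a methyl group. The molecule is thus a cyanamide, a nitrile with its cyano carbon on an amine nitrogen. Both reactants are open-chain as drawn.

The product, `CCN(C)[c:1]1[n:8][c:5](C(C)=O)[n:3][o:2]1`, is an oxadiazole, and its five-membered ring runs O2, N3, C5, N8, C1 and back to O2. Each new bond joins an end of the nitrile oxide to an end of the nitrile: the carbon C5 goes to the nitrogen N8, and the oxygen O2 goes to the carbon C1. C5-N8 closes one side of the ring and O2-C1 closes the other. In the ring, C5 and C1 are both neighbours of N8, and N3 stands between C5 and O2. The pairs C5 and N3, N8 and C1, N3 and O2 all stay bonded on the right-hand side. The formal charges on N3 and O2 are absent from the drawn product. The acetyl group stays on C5 and the amine nitrogen, with its ethyl and methyl groups, stays on C1.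

At the saddle point of this step the reacting atoms C1, O2, N3, C5 and N8 form a ring of five atoms. How far have C5-N8 and O2-C1 come at that saddle point, and where does this step stand among the others of its class?

At B3LYP-D3(BJ)/def2-SVP in the gas phase: electronic energies, counted from the complex of the two partners; a bond's progress is the share made of its change in Wiberg bond order between the path's two ends.

16.4 kcal/mol is the barrier, -52.5 kcal/mol the reaction energy.

At the saddle point C5-N8 measures 2.00 Å (bond order 0.32) and O2-C1 measures 2.47 Å (bond order 0.14).

The 59 steps of its class, computed alike, have a median of 21% for how far the two forming bonds have come at the saddle point, and eight of ten lie between 19% and 23%; here it is 19% on the mean: this step lies at the lower edge of that span, within a point of its end.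

Cut in two at their median reaction energy, -52.5 kcal/mol, these steps part so: the more downhill half has its saddle points at a median of 20%, the other half at 22%: in this class the bonds have come less far at the saddle points of the more downhill steps; this step is of the more downhill half.

Three classes computed alike, in the order of their median reaction energies, each with that median and with the median of how far the bonds have come at its saddle points: this step's class, 59 steps: -52.5 kcal/mol, 21%; a hetero-Diels-Alder reaction of a heterodiene with an alkene, 153 steps: -28.7 kcal/mol, 36%; a cheletropic loss of sulfur dioxide from a 3-sulfolene to a diene, 495 steps: +1.0 kcal/mol, 54%.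

Within 2 points of the median of this step's class: there lie eight of ten or more of its steps, and so much a next step of the class has to allow for; less far the more downhill that next step is. At the more reliable ωB97M-V/def2-TZVP the median reaction energy for the cheletropic loss of sulfur dioxide from a 3-sulfolene to a diene would be about +14 kcal/mol in place of +1.0 kcal/mol.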